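`CC[S@:4](=O)C(OC)OC.C[C:5](=[O:8])[O:6][OH:1]`

Bonds to make: S4-O1 and H1-O8. Bonds to break: O1-H1 and O1-O6. These four belong to the same step, drawn as `CC[S@:4](=O)C(OC)OC.C[C:5](=[O:8])[O:6][OH:1]>>CC[S@:4](=O)(C(OC)OC)=[O:1].C[C:5]([OH:8])=[O:6]`.

Left side: the sulfoxide `CC[S@](=O)C(OC)OC` and the peracid `CC(=O)OO`. Right side: the sulfone `CCS(=O)(=O)C(OC)OC` and the acid `CC(=O)O`. As drawn, from left to right, this step is an oxidation of a sulfoxide to a sulfone by a peracid.

Sulfoxide side, to keep straight what sits on the reacting sulfur. S4 is bonded to the methylene carbon of an ethyl group, to an oxo oxygen, and to a dimethoxymethyl carbon, which holds two methoxy groups and one hydrogen. That oxo oxygen has no label, and none of the four bonds touches it. The ethyl group and the dimethoxymethyl group stay on S4 from left to right as well.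

Peracid side. C5 holds a methyl group, the carbonyl oxygen O8 and the chain oxygen O6. O6 is bonded to O1, and O1 is the end of the chain, with H1 on it. So O1 has exactly two neighbours as drawn, O6 and H1, and it parts from both.

Now follow the atoms one at a time. O1 leaves O6, gives up H1 and ends on S4 as a new oxo oxygen, so the sulfur of the sulfone carries two oxo oxygens beside the ethyl group and the dimethoxymethyl carbon. H1 moves off O1 and lands on O8, which is the hydroxyl oxygen of the acid on the right. O6, the chain oxygen of the peracid, is the carbonyl oxygen of that acid.

That swaps the roles of the two oxygens on C5. C5-O8 drops to a single bond and O6-C5 rises to a double bond. C5 keeps both oxygens and its methyl group, and neither of these carbon-oxygen bonds forms or breaks.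

Bookkeeping for later: the peracid brings three oxygens, O8, O6 and O1. The acid keeps O8 and O6, and the sulfone takes O1. Sulfoxide plus one oxygen atom gives sulfone, and peracid minus one oxygen atom gives acid.

Counted from the complex of the two partners, the energies are electronic, at B3LYP-D3(BJ)/def2-SVP in the gas phase; how far a bond has come is measured by the share made of its change in Wiberg bond order from end to end of the path. This step's barrier is 12.1 kcal/mol and its reaction energy -64.8 kcal/mol. At the saddle point S4-O1 measures 2.16 Å (bond order 0.31), H1-O8 measures 1.69 Å (bond order 0.13), O1-H1 measures 1.00 Å (bond order 0.73) and O1-O6 measures 1.78 Å (bond order 0.53). 23%: so far, on the mean, the four forming and breaking bonds have come at the saddle point; over 47 steps of the class, computed alike, the median is 24%, and the middle eight tenths run from 21% to 26%: this step lies inside that span. Of these steps the half with a reaction energy of -64.1 kcal/mol or under has its saddle points at a median of 23%, the other half at 25%: 2 points apart, the more downhill half the less far along, but step by step the tie is weak (a correlation of +0.46 between reaction energy and progress; under +0.50): in this class the two halves do not part clearly; this step is of the more downhill half. Three classes computed alike, in the order of their median reaction energies, each with that median and with the median of how far the bonds have come at its saddle points: this step's class, 47 steps: -64.1 kcal/mol, 24%; a hetero-Diels-Alder reaction of a diene with a heterodienophile, 617 steps: -15.4 kcal/mol, 43%; a loss of carbon dioxide from a 1,3,4-oxathiazol-2-one to a nitrile sulfide, 237 steps: +8.3 kcal/mol, 62%. A next step of this step's class has 3 points to allow for around the class's median: eight of ten or more of its steps keep within that. A basis as small as def2-SVP describes oxidised sulfur poorly. With the geometries unchanged, a better level, ωB97M-V/def2-TZVP, gives this step a reaction energy of -78.3 kcal/mol. At ωB97M-V/def2-TZVP the median reaction energy for this step's class would be about -78 kcal/mol in place of -64.1 kcal/mol. At ωB97M-V/def2-TZVP the median reaction energy for the loss of carbon dioxide from a 1,3,4-oxathiazol-2-one to a nitrile sulfide would be about +17 kcal/mol in place of +8.3 kcal/mol.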